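Two bonds have to be made and one broken in `C[C:9]#[C:6]C.Br[B:2](Br)[Br:5]>>C/[C:9](=[C:6](\C)[Br:5])[B:2](Br)Br`: C9-B2 and C6-Br5 are new on the product side, and B2-Br5 is gone. The step drawn here, read from left to right, is a haloboration of an alkyne, boron and the halogen adding to one side over four centres. The reactant side holds two molecules. The first, `C[C:9]#[C:6]C`, is a symmetrical alkyne whose triply bonded carbons, C9 and C6, each carry one methyl group. The second, `Br[B:2](Br)[Br:5]`, is boron tribromide, with B2 as its boron and Br5 as the one of its three bromine atoms that ends on carbon. The product side holds one molecule, `C/[C:6]([Br:5])=[C:9](\C)[B:2](Br)Br`, an alkene with a dibromoboryl group on C9 and the bromine atom Br5 on C6. The bond C9-C6, drawn triple in the alkyne, is drawn double in this alkene. As drawn, the two methyl groups stand cis to each other across C9-C6, and B2 and Br5 stand cis to each other across the same bond. Each reaction energy is the difference between the separate, relaxed molecules of the two sides: what the product side has, less what the reactant side has; in this class two molecules become one; a single level serves throughout, B3LYP-D3(BJ)/def2-SVP in the gas phase, for geometries and harmonic frequencies too. This step's reaction energy is -19.8 kcal/mol in electronic energy and -17.4 kcal/mol with zero-point energy: a correction of +2.4 kcal/mol. Every vibration keeps some energy even at absolute zero, its zero-point energy; two molecules end as one, so free motion has turned into further vibrations, and the product side holds more zero-point energy. Over all 22,029 computed steps in which two molecules become one, whatever their class, none larger than 28 non-hydrogen atoms, +4.5 kcal/mol is the median correction, and from +3.4 kcal/mol to +5.6 kcal/mol lie four in five; so a step of no known class is estimated by its electronic reaction energy plus 4.5 kcal/mol, with 1.1 kcal/mol as the margin. That margin comes from the classes counted, most of them cycloadditions, and holds less often outside them. The 62 steps counted for this class have their median correction at +2.7 kcal/mol, and four in five of the corrections lie between +2.4 kcal/mol and +3.1 kcal/mol; this step lies at the lower end of that range. For a further step of the class: add 2.7 kcal/mol to its electronic reaction energy to obtain the one with zero-point energy; margin 0.4 kcal/mol (how far that range reaches from its median); such a margin covers the correction alone and says nothing of how accurate either reaction energy is. For this step the count of molecules alone leads to -15.3 kcal/mol, the calculation to -17.4 kcal/mol: a gap of 2.1 kcal/mol, outside the count's margin of 1.1 kcal/mol. The class's rule on this step: -19.8 kcal/mol plus 2.7 kcal/mol gives -17.1 kcal/mol, 0.3 kcal/mol from the computed -17.4 kcal/mol, inside the class's margin of 0.4 kcal/mol; of the two the class's rule lands nearer.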